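A: The forecaster thought at once of a double migration over one carbon-carbon bond, with two groups trading places. Here is the step as drawn: `C[C:8](C)([OH:2])[C:4]1(C)N[CH2:6]1>>C[C:8]1(C)[CH2:6]N[C:4]1(C)[OH:2]`.

B: Let me read the drawing myself. In the reactant `C[C:8](C)([OH:2])[C:4]1(C)[CH2:6]N1` the hydroxyl oxygen O2 sits on C8, and C4 and C6 are two of the three ring atoms, the third being nitrogen. In the product `C[C:8]1(C)[CH2:6]N[C:4]1(C)[OH:2]` O2 sits on C4, and the ring has four atoms, C8 among them.

A: Yes. C8-C6 forms and C4-O2 forms. C4-C6 breaks and C8-O2 breaks. The reacting atoms form a ring of four.

B: How did the forecaster get from there to a barrier?

A: The forecaster reasoned that both migrating groups would have to exchange over the same backbone bond in one event, without any ion being made. It reasoned that the bonding at both backbone carbons would be disrupted at once, and that a closed four-centre shift should be unfavourable in its orbitals. The forecaster thought the methyl groups and the nitrogen lone pair would trim the cost. A costly exchange was expected on balance.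

B: And the look of the transition state?

A: The forecaster argued that opening the three-membered ring should help, but that the new four-membered ring would give back part of that. The forecaster concluded that the pull toward the product would be weak, and that the transition state should therefore be central. It pictured the migrating ring carbon bridging the two backbone carbons almost evenly, so the two carbon-carbon distances were expected to be close to each other.

B: Then the geometry of the saddle point comes next.

A: The calculation gives lengths of 2.35 Å for C8-C6 and 2.07 Å for C4-O2 and 1.93 Å for C4-C6 and 2.20 Å for C8-O2 at the transition state.

B: What do bond orders add? Define them.

A: In what I quote, by bond order is meant the Wiberg bond order in the IAO basis, by charge the IAO charge, at B3LYP-D3(BJ)/def2-SVP on the data set's geometries. On the forming pair, C8-C6 has made 31% of its change in bond order at the transition state, and C4-O2 has made 26% of its change in bond order. On the breaking pair, C4-C6 has made 68% of its change in bond order, and C8-O2 has made 78% of its change in bond order.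

B: And over all four?

A: The calculation says that on average the four forming and breaking bonds stand at 51% of their change in bond order.

B: Are there charges on the four atoms?

A: The calculation gives O2 with a charge of -0.78 e and C6 with a charge of -0.31 e. The two backbone carbons appear as C4 with a charge of 0.29 e and C8 with a charge of 0.21 e.

B: Now the energies. State the convention.

A: The convention is this: unless something else is named, an energy here is an electronic energy at B3LYP-D3/TZVP in the gas phase, and a barrier is counted from the reactant as the data set optimised it on its own. The RGD1 data set gives the energies, at B3LYP-D3/TZVP; ours, on the set's geometries, are the bond orders and charges, at B3LYP-D3(BJ)/def2-SVP; the set assigned the saddle point to this reaction with a trained classifier, and it reports no path followed from it at a DFT level. For the forward direction the calculation gives a barrier of 79.4 kcal/mol in electronic energy at B3LYP-D3/TZVP in the gas phase (above the reactant as the data set optimised it on its own).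

B: And the balance between the two sides?

A: The calculation gives a reaction energy of -11.0 kcal/mol in electronic energy at B3LYP-D3/TZVP in the gas phase (between the molecules of the two sides, each as the data set optimised it on its own). For the way back it gives a reverse barrier in electronic energy at B3LYP-D3/TZVP in the gas phase (above the product as the data set optimised it on its own) that comes to 90.4 kcal/mol.

B: Go through the verdicts, item by item. The barrier?

A: On the barrier: the blind forecast of 46.0 kcal/mol for the barrier in electronic energy at B3LYP-D3/TZVP in the gas phase (above the reactant as the data set optimised it on its own) was 33.4 kcal/mol too low.

B: The position of the transition state?

A: On that point: the blind forecast that the transition state would be central holds: this is a central transition state.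

B: The two carbon-carbon distances?

A: On the forming bond: the blind forecast of 2.05 Å for C8-C6 at the transition state was 0.30 Å too short. On the breaking bond: the forecast of 2.00 Å for C4-C6 was 0.07 Å too long, which counts as a hit.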